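In `COC(OC)[C:7]1=[CH:6][CH:9]=[CH:5][CH2:10][S:1](=O)(=O)[CH2:2]1>>COC(OC)[C:7](/[CH:6]=[CH:9]\[CH:5]=[CH2:10])=[CH2:2].O=[S:1]=O` the bonds that have to break are C10-S1 and C2-S1. The step drawn here, read from left to right, is a cheletropic loss of sulfur dioxide from a 2,7-dihydrothiepine 1,1-dioxide to a hexa-1,3,5-triene whose middle double bond is cis along the chain. The reactant `COC(OC)[C:7]1=[CH:6][CH:9]=[CH:5][CH2:10][S:1](=O)(=O)[CH2:2]1` is a seven-membered ring of six carbons and one sulfur. S1 carries two oxo oxygens and is joined to the methylene carbons C2 and C10. From C2 the ring runs to C7, then through C6, C9 and C5 to C10. C6-C7 and C5-C9 are its two double bonds, linked by the single bond C6-C9, and C6, C9 and C5 each bear one hydrogen. C7 carries the ring's one substituent, a dimethoxymethyl group, whose carbon bears a hydrogen and two methoxy groups. S1 leaves with its two oxygens as sulfur dioxide, `O=S=O`. In `[CH2:10]=[CH:5]/[CH:9]=[CH:6]\[C:7](=[CH2:2])C(OC)OC` the six former ring carbons form an open chain with C2 and C10 as its methylene ends, and the dimethoxymethyl group stands on C7. Each of C7-C2, C10-C5 and C6-C9 rises to a double bond; each of C6-C7 and C5-C9 drops to a single bond. Barriers from the reactant at its lowest located minimum, in electronic energy, in the gas phase, on geometries optimised at B3LYP-D3(BJ)/def2-SVP. At B3LYP-D3(BJ)/def2-SVP this step's barrier is 19.8 kcal/mol, at B3LYP-D3(BJ)/def2-TZVP 24.6 kcal/mol: a move by +4.8 kcal/mol. Over 137 steps of the class, computed alike, that change has a median of +4.9 kcal/mol; its middle eight tenths run from +4.3 kcal/mol to +5.3 kcal/mol: this step lies inside that span. For a next step computed alike expect the barrier at B3LYP-D3(BJ)/def2-TZVP within 0.6 kcal/mol of its barrier at B3LYP-D3(BJ)/def2-SVP plus the class's median: in eight of ten cases or more a counted step stayed within the allowance. By themselves this step's two barriers differ by 4.8 kcal/mol; with the median added the sum reads 24.7 kcal/mol and misses by 0.1 kcal/mol: within the allowance. This step is one of the 137 steps counted. With the geometries unchanged, a better level, ωB97M-V/def2-TZVP, gives this step a barrier of 36.2 kcal/mol.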